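The bonds at stake stand in the step `O=[c:8]1[o:5][n:1][c:2](-[c:4]2cccc(-c3cccc(F)c3)c2)[o:7]1>>O=[C:8]=[O:5].Fc1cccc(-c2ccc[c:4]([N:1]=[C:2]=[O:7])c2)c1`: C4-N1 forms, C4-C2 breaks, N1-O5 breaks and C8-O7 breaks. The step drawn here, read from left to right, is a loss of carbon dioxide from a dioxazolone to an isocyanate (the Lossen type). The reactant carries a five-membered ring of two carbons, two oxygens and one nitrogen, with an exocyclic oxygen on C8 and an aryl group joined through C4 to C2. N1-O5 and C8-O7 both lie in that ring, so the one molecule gives two. In the drawn products, C4 is bonded to N1, C2-O7 rises to a double bond in the isocyanate, and O5-C8 rises to a double bond in carbon dioxide.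

The saddle point and the minima on both sides were optimised at B3LYP-D3(BJ)/def2-SVP in gas phase, and each further level is a single point on those structures. How high is the barrier at the level of the geometry? What does each further level give for this saddle point? And how large is each shift against the level of the geometry, and in which direction?

Energies are given in electronic energy at B3LYP-D3(BJ)/def2-SVP in the gas phase, unless something else is named, and a barrier is counted from the reactant at its lowest located minimum. In the calculation, keeping the structures of the saddle point and of the minima on both sides as B3LYP-D3(BJ)/def2-SVP gave them, the barrier in electronic energy above the reactant at its lowest located minimum in the gas phase is 42.3 kcal/mol at B3LYP-D3(BJ)/def2-SVP, 41.5 kcal/mol at B3LYP/6-31G(d), 42.6 kcal/mol at B3LYP/def2-SVP, 47.1 kcal/mol at M06-2X/6-311+G(d,p), 45.0 kcal/mol at ωB97M-V/def2-TZVP and 43.1 kcal/mol at ωB97X-D/6-311+G(d,p).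

Now the reaction energies, level by level in the order used for the barrier. The calculation arrives at a -41.0 kcal/mol reaction energy in electronic energy between the separate, relaxed molecules of the two sides at B3LYP-D3(BJ)/def2-SVP in the gas phase. The next entry is a -39.4 kcal/mol reaction energy in electronic energy between the separate, relaxed molecules of the two sides at B3LYP/6-31G(d)//B3LYP-D3(BJ)/def2-SVP in the gas phase. Then comes a -44.6 kcal/mol reaction energy in electronic energy between the separate, relaxed molecules of the two sides at B3LYP/def2-SVP//B3LYP-D3(BJ)/def2-SVP in the gas phase. A further single point yields a -41.8 kcal/mol reaction energy in electronic energy between the separate, relaxed molecules of the two sides at M06-2X/6-311+G(d,p)//B3LYP-D3(BJ)/def2-SVP in the gas phase. Next stands a -38.0 kcal/mol reaction energy in electronic energy between the separate, relaxed molecules of the two sides at ωB97M-V/def2-TZVP//B3LYP-D3(BJ)/def2-SVP in the gas phase. The series closes with a -44.4 kcal/mol reaction energy in electronic energy between the separate, relaxed molecules of the two sides at ωB97X-D/6-311+G(d,p)//B3LYP-D3(BJ)/def2-SVP in the gas phase.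

What remains is the shift of each single point against the level of the geometry, in that order again. To begin, going from B3LYP-D3(BJ)/def2-SVP to B3LYP/6-31G(d)//B3LYP-D3(BJ)/def2-SVP, in electronic energy in the gas phase, moves the barrier, counted from the reactant at its lowest located minimum, by 0.8 kcal/mol, which counts as about the same. Next, going from B3LYP-D3(BJ)/def2-SVP to B3LYP/def2-SVP//B3LYP-D3(BJ)/def2-SVP, in electronic energy in the gas phase, moves the barrier, counted from the reactant at its lowest located minimum, by 0.3 kcal/mol, which counts as about the same. Then, going from B3LYP-D3(BJ)/def2-SVP to M06-2X/6-311+G(d,p)//B3LYP-D3(BJ)/def2-SVP, in electronic energy in the gas phase, raises the barrier, counted from the reactant at its lowest located minimum, by 4.9 kcal/mol. Likewise, going from B3LYP-D3(BJ)/def2-SVP to ωB97M-V/def2-TZVP//B3LYP-D3(BJ)/def2-SVP, in electronic energy in the gas phase, raises the barrier, counted from the reactant at its lowest located minimum, by 2.7 kcal/mol. Finally, going from B3LYP-D3(BJ)/def2-SVP to ωB97X-D/6-311+G(d,p)//B3LYP-D3(BJ)/def2-SVP, in electronic energy in the gas phase, moves the barrier, counted from the reactant at its lowest located minimum, by 0.8 kcal/mol, which counts as about the same.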